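The hydrogen member: `O=[S@@:9]1[CH2:7][CH:1]=[CH:5][CH2:4][O:6]1>>O=[S:9]=[O:6].[CH2:7]=[CH:1][CH:5]=[CH2:4]`

The 3-fluorophenyl member: `O=[S@@:9]1[CH2:7][C:1](c2cccc(F)c2)=[CH:5][CH2:4][O:6]1>>O=[S:9]=[O:6].Fc1cccc([C:1](=[CH2:7])[CH:5]=[CH2:4])c1`

The two reactions drawn here belong to one class: read from left to right, each is a retro-hetero-Diels-Alder loss of sulfur dioxide from a sultine to a diene.

One change between the two structures: the hydrogen on C1 of the hydrogen member is replaced by a 3-fluorophenyl group in the 3-fluorophenyl member, and everything else is drawn alike. Each reactant is a ring of six atoms, running S9, C7, C1, C5, C4, O6 and back to S9. The ring has a double bond at C1-C5, and S9 carries a second oxygen outside the ring. Two bonds break in both reactions: C7-S9 and C4-O6. No new bond forms between atoms that were apart. The bonds that remain get redrawn: C7-C1 rises to a double bond, C5-C4 rises to a double bond, C1-C5 drops to a single bond, and O6-S9 rises to a double bond. Note for later: the changed group sits on C1. C1 keeps all its neighbours, and it is next to C7, which loses its bond to S9. Products: sulfur dioxide, made of S9 and its two oxygens, in both members. The other product is butadiene in the hydrogen member. In the 3-fluorophenyl member it is the same four-carbon chain with the group on C1, an inner carbon of the diene.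

Both levels use one set of geometries, optimised at B3LYP-D3(BJ)/def2-SVP; gaps of 1.0 kcal/mol or less are left uncalled; every barrier below is an electronic energy in the gas phase; either member's barrier starts from the reactant at its lowest located minimum. Each member's transition state is the exo one; the endo paths are not compared here.

At B3LYP-D3(BJ)/def2-SVP, the hydrogen member has a barrier of 21.2 kcal/mol and the 3-fluorophenyl member one of 21.1 kcal/mol; at 0.1 kcal/mol apart the two are too close to call.

At ωB97M-V/def2-TZVP the barrier is 27.0 kcal/mol for the hydrogen member and 25.5 kcal/mol for the 3-fluorophenyl member: the 3-fluorophenyl member has the lower barrier, by 1.5 kcal/mol.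

Set against B3LYP-D3(BJ)/def2-SVP, ωB97M-V/def2-TZVP moves the hydrogen member's barrier by +5.8 kcal/mol and the 3-fluorophenyl member's by +4.4 kcal/mol: the gap (the 3-fluorophenyl member's barrier less the hydrogen member's) goes from -0.1 kcal/mol to -1.5 kcal/mol and so moves by 1.4 kcal/mol.

For the 240 pairs counted in this class, which 221 reactions make up, barriers move by 5.6 kcal/mol in the median, gaps by 0.4 kcal/mol, each taken without its sign; in eight of ten pairs the gap moves by 1.2 kcal/mol at most; the order that is called at B3LYP-D3(BJ)/def2-SVP, in 117 pairs, stands at ωB97M-V/def2-TZVP in 87, is turned round in 1 and is too close to call in 29; the count takes in this pair too.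

Where a further pair of the class comes in, the gap at ωB97M-V/def2-TZVP is usually found within 1.2 kcal/mol of the gap at B3LYP-D3(BJ)/def2-SVP; a single barrier is another matter: its median move, 5.6 kcal/mol, is at least twice the gap's, 0.4 kcal/mol; none of these numbers says how accurate either level is.

With 1.4 kcal/mol, the move of this pair's gap lies beyond the allowance of 1.2 kcal/mol; at B3LYP-D3(BJ)/def2-SVP the two are too close to call; at ωB97M-V/def2-TZVP the 3-fluorophenyl member has the lower barrier.

How often such an estimate holds was counted on some computed cases of the class; for further cases it may hold less often.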